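Both reactions start from the same partner, `[CH2-:3][N+:4]#[C:1]c1ccccc1`. Its C1 carries the phenyl group, and its C3 is a methylene end with a formal negative charge, next to N4, which bears the positive one. The alkyne partner is what differs. In the methoxymethyl member the reaction is drawn as `c1ccc([C:1]#[N+:4][CH2-:3])cc1.COC[C:2]#[CH:6]>>COC[C:2]1=[CH:6][C:1](c2ccccc2)=[N:4][CH2:3]1`: the terminal alkyne `[CH:6]#[C:2]COC` has the methoxymethyl group on C2 and a hydrogen on C6. The isopropyl member has its group on that same C2, in `C#CC(C)C`.

What must change? C1-C6 forms and C3-C2 forms. The product `COC[C:2]1=[CH:6][C:1](c2ccccc2)=[N:4][CH2:3]1` has a five-membered ring. The varied group stands on C2, an atom that gains a bond, and the oxygen of the methoxymethyl group lies one carbon away from C2.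

What should this swap do? The forecaster reasoned that the reaction would be governed by electrons flowing from the dipole into the empty orbital of the alkyne. The isopropyl group was thought to donate electron density, which would raise that empty orbital. Its branching at the atom joined to C2 should also stand in the way of the approaching C3. The forecaster argued that the oxygen of the methoxymethyl group would withdraw electron density and pull that orbital down. The forecaster expected the methoxymethyl member to have the lower barrier. It reasoned that the groups stood remote enough from the reacting atoms to limit the gap, but it mistook their position: each is bonded directly to the reacting atom C2.

The setting, unless another is named: electronic energy, ωB97M-V/def2-TZVP//B3LYP-D3(BJ)/def2-SVP, the gas phase, with a barrier measured from the separated molecules. On the direction of the effect, the blind forecast that the methoxymethyl member would have the lower barrier holds: the barrier in electronic energy above the separated molecules at ωB97M-V/def2-TZVP//B3LYP-D3(BJ)/def2-SVP in the gas phase for the isopropyl member, 9.9 kcal/mol, is higher than that for the methoxymethyl member, 7.0 kcal/mol. In the calculation, the barrier in electronic energy above the separated molecules at ωB97M-V/def2-TZVP//B3LYP-D3(BJ)/def2-SVP in the gas phase of the isopropyl member lies 2.9 kcal/mol above that of the methoxymethyl member. The blind forecast of 1.5 kcal/mol for the gap by which the methoxymethyl member would lie below the other, both barriers taken in electronic energy above the separated molecules at ωB97M-V/def2-TZVP//B3LYP-D3(BJ)/def2-SVP in the gas phase, came out 1.4 kcal/mol too small, which counts as a hit.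

Next come the transition states. By bond order is meant the Wiberg bond order in the IAO basis, at B3LYP-D3(BJ)/def2-SVP. As for where the saddle point falls on the path, the transition state is early in both members.

C3-C2 is the new bond at the carbon that bears the group, and C1-C6 is the new bond at the carbon that bears hydrogen. Taking these two bonds in the isopropyl member, at the transition state of the isopropyl member, C3-C2 and C1-C6 are about equally far along. Setting the members side by side, the two members are about the same in the mean share of their change in bond order that the two forming bonds have made, the share of its change in bond order that C1-C6 has made, the share of its change in bond order that C3-C2 has made and the synchronicity, all at the transition state.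

Where does the step end? For the two products, the reaction energy in electronic energy between the separate, relaxed molecules of the two sides at ωB97M-V/def2-TZVP//B3LYP-D3(BJ)/def2-SVP in the gas phase for the isopropyl member, -96.2 kcal/mol, is higher than that for the methoxymethyl member, -97.9 kcal/mol.

How far does the effect hang on the level? The barrier in electronic energy above the separated molecules at B3LYP-D3(BJ)/def2-SVP in the gas phase for the isopropyl member, 7.0 kcal/mol, is higher than that for the methoxymethyl member, 4.1 kcal/mol.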